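Notes to self on this step, starting from the frontier orbitals: `COC(=O)C[C:5]#[N+:6][S-:2].Clc1cccc([C:7]#[N:8])c1>>COC(=O)C[c:5]1[n:6][s:2][c:7](-c2cccc(Cl)c2)[n:8]1`. Partner A is `COC(=O)C[C:5]#[N+:6][S-:2]`, which bears S2, C5 and N6, and partner B is `[N:8]#[C:7]c1cccc(Cl)c1`, which bears C7 and N8. Partner A has the HOMO of partner A at -5.8 eV at B3LYP-D3(BJ)/def2-SVP and the LUMO of partner A at -0.6 eV at B3LYP-D3(BJ)/def2-SVP. Partner B has the HOMO of partner B at -7.4 eV at B3LYP-D3(BJ)/def2-SVP and the LUMO of partner B at -1.9 eV at B3LYP-D3(BJ)/def2-SVP.

As drawn, from left to right, this step is a 1,3-dipolar cycloaddition of a nitrile sulfide to a cyano group.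

Now the drawing. In partner A the ester group hangs on a methylene, and that methylene carries C5, triple-bonded to N6, which is bonded to S2. N6 has the formal plus charge and S2 the formal minus charge. In partner B, C7 sits on the chlorine-bearing benzene ring and is triple-bonded to N8. The product has a five-membered ring of one sulfur, two nitrogens and two carbons. Two bonds form: C5-N8 and S2-C7. Neither partner loses an atom. How long are the new bonds at the saddle point, and how far has each come?

Charges are IAO charges and bond orders are Wiberg bond orders in the IAO basis, at B3LYP-D3(BJ)/def2-SVP. The optimised structure has C5-N8 at 2.07 Å and S2-C7 at 2.66 Å at the transition state. For scale, the path closes with C5-N8 at 1.37 Å at the product end of the path and S2-C7 at 1.75 Å. Next, the bond orders: the new bonds carry a C5-N8 bond order of 0.28 at the transition state and an S2-C7 bond order of 0.25. The two old triple bonds show a C5-N6 bond order of 2.24 and an N8-C7 bond order of 2.55. C5-N8 has made 23% of its change in bond order, and S2-C7 has made 21% of its change in bond order. At the transition state, C5-N8 and S2-C7 are about equally far along. This is an early transition state. Along the path the bonds change in one stage.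

Which partner gives electrons? The gap from the HOMO of partner B to the LUMO of partner A at B3LYP-D3(BJ)/def2-SVP, 6.8 eV, is larger than the gap from the HOMO of partner A to the LUMO of partner B at B3LYP-D3(BJ)/def2-SVP, 3.9 eV. At the saddle point, partner A has given up 0.07 e of charge at the transition state.

On to energies. What follows is free energy (low modes after Grimme, 1 atm) at ωB97M-V/def2-TZVP on geometries from B3LYP-D3(BJ)/def2-SVP in the gas phase, with each barrier counted from the complex of the two partners, wherever nothing else is named. What does it cost to bend each partner into shape? The electronic distortion energy of partner B at B3LYP-D3(BJ)/def2-SVP in the gas phase, 6.5 kcal/mol, is smaller than that of partner A, 15.7 kcal/mol. Against that cost stands an electronic interaction energy of -20.4 kcal/mol between the two distorted partners at the transition state at B3LYP-D3(BJ)/def2-SVP in the gas phase.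

How high is the climb? The calculation gives a 16.4 kcal/mol barrier above the complex of the two partners, in free energy (low modes after Grimme, 1 atm) at ωB97M-V/def2-TZVP//B3LYP-D3(BJ)/def2-SVP in the gas phase. And where does the step end? It closes with a reaction energy of -46.2 kcal/mol between the minima at the two ends of the path, in free energy (low modes after Grimme, 1 atm) at ωB97M-V/def2-TZVP//B3LYP-D3(BJ)/def2-SVP in the gas phase.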